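`O=[C:4]1[CH:3]=[C:6](c2ccccc2)[C@@H:9]1Oc1ccccc1>>O=[C:4]=[CH:3]/[C:6](c1ccccc1)=[CH:9]/Oc1ccccc1`

`O=[C:4]1[CH:3]=[C:6](c2ccccc2)[C@H:9]1C1OCCO1>>O=[C:4]=[CH:3]/[C:6](c1ccccc1)=[CH:9]/C1OCCO1`

One class holds both reactions shown: taken from left to right as drawn, either one is an electrocyclic ring opening of a cyclobutenone to a vinylketene.

The phenoxy member and the 1,3-dioxolan-2-yl member share one skeleton on the left-hand side: a ring of four carbon atoms, C4, C3, C6 and C9, with a carbonyl oxygen on C4, a hydrogen on C3, a phenyl group on C6 and a hydrogen on C9. Within this ring a double bond joins C3 and C6, and a single bond joins C4 and C9. On the right-hand side of each reaction stands an open chain with the carbons in the sequence C4, C3, C6, C9; C4, which carries the oxygen, is one end of it and C9 the other. C4-C9 breaks, and the ring is gone with it. C3-C6 drops to a single bond. C4-C3 rises to a double bond, and C4 then stands between two double bonds, one to oxygen and one to C3. C6-C9 rises to a double bond. The one group that differs stands on C9. In the phenoxy member it is bound to C9 through its oxygen; in the 1,3-dioxolan-2-yl member it is a saturated five-membered ring with two oxygens, bound to C9 through the carbon between them. On the left-hand side the group therefore stands directly on an atom of the bond that breaks, next to C4 and C6. On the right-hand side it stands on the same atom, now the far end of the C6-C9 double bond.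

What is compared throughout is the electronic reaction energy at B3LYP-D3(BJ)/def2-SVP; structures are not part of the comparison: reactants and products are the gas-phase ones in both media; a reaction energy is, for both members, the difference between the reactant and the product, each at its lowest located minimum, left-hand side subtracted from right-hand side; which member has the lower, that is the more negative, reaction energy is said only for differences above 1.0 kcal/mol. For the reaction energy in the gas phase the calculation returns 0.9 kcal/mol for the phenoxy member and 2.3 kcal/mol for the 1,3-dioxolan-2-yl member: the phenoxy member is lower in reaction energy by 1.4 kcal/mol. The phenoxy member's reaction energy in a conductor-like polarizable continuum model of acetonitrile amounts to 2.6 kcal/mol, the 1,3-dioxolan-2-yl member's to 4.1 kcal/mol: a difference of 1.5 kcal/mol, and the phenoxy member lies lower. On paper, the 1,3-dioxolan-2-yl member's reaction forwards and the phenoxy member's backwards add up to an exchange, whose energy is the 1,3-dioxolan-2-yl member's reaction energy less the phenoxy member's. Between the gas phase and the conductor-like model of acetonitrile the shifts in reaction energy are +1.7 kcal/mol for the phenoxy member, +1.8 kcal/mol for the 1,3-dioxolan-2-yl member: the difference goes from +1.4 kcal/mol to +1.5 kcal/mol, a change of 0.1 kcal/mol. From 256 reactions of this class 275 pairs were formed and counted: a reaction energy shifts by 1.8 kcal/mol in the median, a difference by 0.5 kcal/mol (sizes only); eight in ten differences change by 1.0 kcal/mol at most; 198 pairs can be ranked in the gas phase, and in the conductor-like model of acetonitrile the ranking is unchanged in 184, reversed in none and lost, as too close, in 14; this pair is part of that count. In the case of one more pair from this class, estimate the difference in the conductor-like model of acetonitrile by the one in the gas phase; eight times out of ten the two lie within 1.0 kcal/mol; in 184 of the 198 ranked pairs the lower member stays the same; single reaction energies are shifted at least twice as much, 1.8 kcal/mol against 0.5 kcal/mol in the median; the accuracy of the continuum model is not what these counts test. For this pair the rule is off by 0.1 kcal/mol, a miss within the 1.0 kcal/mol that covers eight pairs in ten; the phenoxy member stays the lower member, in the gas phase and in the conductor-like model of acetonitrile.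

How often such an estimate holds was counted on some computed cases of the class; for further cases it may hold less often.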